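`c1cc([C@H:3]2[CH:6]=[CH:5][O:2]2)ccn1`

The reaction centre carries a single substituent: C3 bears the pyridine ring, joined through the ring carbon opposite its nitrogen, along with one hydrogen. C3 is also bonded to O2 and to C6. C5 and C6 each carry one hydrogen and share a double bond, and O2 links C5 back to C3. The drawn ring of the reactant has four members, one oxygen and three carbons. The reaction as drawn is `c1cc([C@H:3]2[CH:6]=[CH:5][O:2]2)ccn1>>c1cc(/[CH:3]=[CH:6]/[CH:5]=[O:2])ccn1`. The step drawn here, read from left to right, is a four-electron ring opening of a 2H-oxete.

Reading across the arrow, O2-C3 breaks and the ring opens. O2-C5 rises to a double bond, C6-C3 rises to a double bond, and C5-C6 drops to a single bond. The product carries a carbonyl group at C5, and the pyridine ring now stands on a carbon-carbon double bond.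

Four bonds change, and the drawing leaves open how far each has moved at the transition state. How long is O2-C3 there? How far have the other three bonds travelled toward their final orders? Does charge gather on O2 or on C3 as these two atoms part? Where between reactant and product does the transition state lie?

The optimised reactant has an O2-C3 distance of 1.47 Å at the reactant end of the path, and the saddle point has an O2-C3 distance of 1.97 Å at the transition state. By bond order is meant the Wiberg bond order in the IAO basis, by charge the IAO charge, at B3LYP-D3(BJ)/def2-SVP. For the breaking bond the calculation finds an O2-C3 bond order of 0.52 at the transition state; O2-C3 stands at 47% of its change in bond order. The three other bonds carry an O2-C5 bond order of 1.36, a C6-C3 bond order of 1.20 and a C5-C6 bond order of 1.54. As for its place on the path, the transition state is central, and the path has a single stage.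

For the two atoms that part, the computed charges give O2 with a charge of -0.37 e at the reactant end of the path and C3 with a charge of 0.11 e. The same two atoms then appear as O2 with a charge of -0.42 e at the transition state and C3 with a charge of 0.08 e.

What remains is the height of the climb and the place where the step ends. Unless something else is named, an energy here is an electronic energy at ωB97X-D/def2-TZVP on geometries from B3LYP-D3(BJ)/def2-SVP in the gas phase, and a barrier is counted from the minimum at the reactant end of the path. The climb comes out as a barrier in electronic energy above the minimum at the reactant end of the path at ωB97X-D/def2-TZVP//B3LYP-D3(BJ)/def2-SVP in the gas phase that comes to 22.7 kcal/mol. The step ends with a reaction energy in electronic energy between the minima at the two ends of the path at ωB97X-D/def2-TZVP//B3LYP-D3(BJ)/def2-SVP in the gas phase that comes to -27.6 kcal/mol.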